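`CC(C)/[CH:8]=[S+:4]/[O-:1].CC[C:3](C)=[CH2:9]>>CC[C@:3]1(C)[C@H:8](C(C)C)[S:4][O:1][CH2:9]1`

`CC(C)/[CH:8]=[S+:4]/[O-:1].CCO[C:3](C)=[CH2:9]>>CCO[C@:3]1(C)[C@H:8](C(C)C)[S:4][O:1][CH2:9]1`

Each of the two reactions drawn here, read from left to right, is a 1,3-dipolar cycloaddition of a sulfine (a thiocarbonyl oxide) to an alkene.

Both the ethyl member and the ethoxy member start from the same sulfine: C8 carries an isopropyl group and a hydrogen and is double-bonded to sulfur S4, and S4 holds oxygen O1, with a plus charge drawn on S4 and a minus charge on O1. Each alkene has a terminal methylene carbon, C9, double-bonded to C3, and C3 carries a methyl group in both. Two bonds form, C8-C3 and O1-C9: the carbon end of the sulfine joins the substituted alkene carbon, and the oxygen end joins the methylene end. C8-S4 drops to a single bond, and C3-C9 drops to a single bond. The drawing has no bond that breaks outright. One group differs: C3 holds an ethyl group in the ethyl member and an ethoxy group, attached through its oxygen, in the ethoxy member. That group sits directly on C3, an atom of the new C8-C3 bond. Each product is a five-membered ring running C3, C8, S4, O1, C9, with sulfur and oxygen as neighbours. In it C3 is a quaternary carbon bearing the methyl group and the varied group, and C8 keeps the isopropyl group.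

A gap is called only where it is larger than 1.0 kcal/mol; the two barriers have the same kind of zero: the separated molecules; each structure is the one optimised at B3LYP-D3(BJ)/def2-SVP, whatever the level of its energy; the kind of energy and the medium stay the same throughout: electronic energy, in the gas phase.

The ethyl member's barrier stands at 23.8 kcal/mol and the ethoxy member's at 28.9 kcal/mol at B3LYP/def2-SVP; the gap is 5.1 kcal/mol, and the lower barrier is the ethyl member's.

The barriers at B3LYP-D3(BJ)/def2-SVP are 12.5 kcal/mol for the ethyl member and 16.8 kcal/mol for the ethoxy member; the gap is 4.3 kcal/mol, and the lower barrier is the ethyl member's.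

The ethyl member's barrier moves by -11.3 kcal/mol from B3LYP/def2-SVP to B3LYP-D3(BJ)/def2-SVP, the ethoxy member's by -12.1 kcal/mol: the gap (the ethoxy member's barrier less the ethyl member's) goes from +5.1 kcal/mol to +4.3 kcal/mol and so moves by 0.8 kcal/mol.

Among 436 counted pairs that 356 reactions of the class form, a gap moves by 0.6 kcal/mol in the median where a barrier moves by 10.2 kcal/mol (sizes alone), and by 1.1 kcal/mol or less in eight pairs of ten; counted over the 280 pairs whose gap is called at B3LYP/def2-SVP: the same order at B3LYP-D3(BJ)/def2-SVP in 250, the other order in none, too close to call in 30; this pair is among those counted.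

With a further pair of the class in view, the gap at B3LYP/def2-SVP stands for the gap at B3LYP-D3(BJ)/def2-SVP, give or take 1.1 kcal/mol in eight cases of ten; the barriers themselves move at least twice as far: 10.2 kcal/mol in the median against 0.6 kcal/mol; how true either level is lies outside these numbers.

The gap of this pair moves by 0.8 kcal/mol, which lies within the 1.1 kcal/mol that covers eight cases of ten; the pair's order holds: the ethyl member has the lower barrier at B3LYP/def2-SVP and at B3LYP-D3(BJ)/def2-SVP.

How often such an estimate holds was counted on some computed cases of the class; for further cases it may hold less often.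

The members are compared by their exo transition states, and the endo ones are left out. Endo and exo go by the alkene's methyl group here, and not by the group that is varied. A basis as small as def2-SVP describes oxidised sulfur poorly. B3LYP-D3(BJ)/def2-SVP puts the barriers too low: on the same geometries ωB97M-V/def2-TZVP gives 24.1 kcal/mol for the ethyl member and 30.5 kcal/mol for the ethoxy member.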